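`C/[N:7]=[N+:2](\C)[N-:5]C(=O)C(F)(F)F.C1CC1[CH:3]=[CH2:4]>>C[N:7]1[N:2](C)[N:5](C(=O)C(F)(F)F)[CH2:4][C@H:3]1C1CC1`

`C/[N:7]=[N+:2](\C)[N-:5]C(=O)C(F)(F)F.C[CH:3]=[CH2:4]>>C[N:7]1[N:2](C)[N:5](C(=O)C(F)(F)F)[CH2:4][C@H:3]1C`

Each of the two reactions drawn here, read from left to right, is a 1,3-dipolar cycloaddition of an azimine to an alkene.

In both reactions the azimine is one and the same molecule, a chain of three nitrogen atoms, N7, N2 and N5. N7 carries a methyl group and is double-bonded to N2. N2 carries a second methyl group and the formal positive charge. N5 carries the formal negative charge and a trifluoroacetyl group, attached through its carbonyl carbon. The alkene keeps one frame in both reactions as well: C3 bears one hydrogen and is double-bonded to C4, a methylene end. N7-C3 forms and N5-C4 forms in both reactions. As drawn, N7-N2 drops to a single bond and C3-C4 drops to a single bond, and the formal charges on N2 and N5 are gone from the products.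

The one group that is changed stands on C3, an atom that gains a bond to N7. The cyclopropyl member has a cyclopropyl ring joined to C3 through one ring carbon, which makes its alkene vinylcyclopropane. The methyl member has a methyl group in that position, which makes its alkene propene. Each product is a neutral saturated ring of five atoms, three of nitrogen and two of carbon. That ring contains N7, N2, N5, C4 and C3 in this sequence, with the changed group on C3 and the trifluoroacetyl group on N5. The cyclopropyl ring remains intact in its product as drawn.

No lower barrier is named where the two lie within 1.0 kcal/mol; both members' barriers are counted from the separated molecules; one set of geometries, from B3LYP-D3(BJ)/def2-SVP, serves both kinds of energy, and the harmonic frequencies come from there too; all barriers here come from one level, B3LYP-D3(BJ)/def2-SVP, in the gas phase; 298.15 K and 1 atm, ideal gas, are the conditions of the free energies; two freely moving molecules have become one body at the saddle point, which trades translation and rotation for vibration, and the free energy counts this trade where the electronic energy does not. Each member's transition state is the endo one; the exo paths are not compared here.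

In electronic energy one finds a barrier of 4.1 kcal/mol for the cyclopropyl member and of 6.2 kcal/mol for the methyl member; between the two lies a gap of 2.1 kcal/mol, the cyclopropyl member being the lower.

The barriers in free energy are 20.7 kcal/mol for the cyclopropyl member and 22.0 kcal/mol for the methyl member; the cyclopropyl member's is the lower by 1.3 kcal/mol.

From electronic energy to free energy the cyclopropyl member's barrier moves by +16.6 kcal/mol and the methyl member's by +15.8 kcal/mol; with its sign, as the methyl member's barrier less the cyclopropyl member's, the gap reads +2.1 kcal/mol and then +1.3 kcal/mol: a move of 0.8 kcal/mol.

Over 192 counted pairs, made of 165 reactions of this class, a single barrier moves by a median of 15.6 kcal/mol, the gap of a pair by a median of 0.5 kcal/mol, signs left aside; eight of ten gaps stay within 0.9 kcal/mol; of the 120 pairs whose gap is called in electronic energy, the order in free energy is the same in 101, the reverse in none and too close to call in 19; the count takes in this pair too.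

If a further pair of this class is in question, the estimate of the gap in free energy is the gap in electronic energy, to within 0.9 kcal/mol in eight cases of ten; a single barrier is another matter: its median move, 15.6 kcal/mol, is at least twice the gap's, 0.5 kcal/mol; the 0.9 kcal/mol comes from the spread of the gaps' moves and says nothing of the error of the harmonic treatment.

This pair's own move of the gap, 0.8 kcal/mol, lies within the 0.9 kcal/mol that covers eight cases of ten; and the order stands: the lower barrier is the cyclopropyl member's in electronic energy and in free energy.

How often such an estimate holds was counted on some computed cases of the class; for further cases it may hold less often.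

Outside that comparison, on the same geometries, the more reliable ωB97M-V/def2-TZVP gives electronic barriers of 13.0 kcal/mol for the cyclopropyl member and 15.0 kcal/mol for the methyl member.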